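Look for two bonds in `C[C:2](=[O:7])[N:1](c1cccc(F)c1)[SiH3:9]>>C/[C:2]([O:7][SiH3:9])=[N:1]\c1cccc(F)c1`: the one to be made, Si9-O7, and the one to be broken, Si9-N1. What are you looking at on the left? An amide. C2 carries a methyl group, a double bond to O7 and a single bond to N1. N1 in turn has three partners: C2, the silicon atom Si9 with its three hydrogens, and an aryl ring with a fluorine at the meta position. And on the right? The same atoms, joined differently. Si9 stands on O7, O7 is singly bonded to C2, and C2 is doubly bonded to N1, which keeps its aryl ring and has no silicon on it. You can call that product a silyl imidate. The step drawn here, read from left to right, is a 1,3-shift of a silyl group from nitrogen to oxygen.

Now walk through the change atom by atom. How many bonds appear or vanish? Si9-O7 forms and Si9-N1 breaks, so one bond forms and one breaks. What happens to the two bonds between N1 and O7? N1-C2 rises to a double bond, and C2-O7 drops to a single bond. Each of these two stays in place and changes its order. Which atom does the silyl group pass over on its way from N1 to O7? It passes over C2, the central atom of the chain N1, C2, O7.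

What else do the reacting atoms bear? On C2 you find the methyl group, on both sides of the arrow. On N1 you find the aryl ring, again on both sides. Go round that ring from the carbon joined to N1, and one ring carbon separates it from the carbon that bears the fluorine. Si9 carries its three hydrogens on both sides, and O7 has no substituent on the left beyond C2. Neither structure as drawn has a formal charge. The methyl group and the aryl ring appear in no bond that changes here: the four changes all lie among Si9, N1, C2 and O7.

At B3LYP-D3(BJ)/def2-SVP in the gas phase: electronic energies, counted from the minimum at the reactant end of the path; a bond's progress is the share made of its change in Wiberg bond order between the path's two ends. The step has a barrier of 12.2 kcal/mol and a reaction energy of +2.4 kcal/mol. At the saddle point Si9-O7 measures 1.94 Å (bond order 0.44) and Si9-N1 measures 2.04 Å (bond order 0.46). The 90 steps of its class, computed alike, have a median of 50% for how far the two forming and breaking bonds have come at the saddle point, and eight of ten lie between 47% and 55%; here it is 52% on the mean: this step lies inside that span. Up to a reaction energy of +4.7 kcal/mol, their median, these steps make up the less uphill half, with saddle points at a median of 49%; the other half at 52%: in this class the bonds have come less far at the saddle points of the less uphill steps; this step is of the less uphill half. Three classes computed alike, in the order of their median reaction energies, each with that median and with the median of how far the bonds have come at its saddle points: a 1,3-dipolar cycloaddition of a nitrile imine to a nitrile, 47 steps: -78.0 kcal/mol, 17%; a Wolff rearrangement, 103 steps: -23.2 kcal/mol, 40%; this step's class, 90 steps: +4.7 kcal/mol, 50%. Within 5 points of the median of this step's class: there lie eight of ten or more of its steps, and so much a next step of the class has to allow for; less far the less uphill that next step is. At the more reliable ωB97M-V/def2-TZVP the median reaction energy for the Wolff rearrangement would be about -33 kcal/mol in place of -23.2 kcal/mol.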